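`COC(=O)C[N+:8](=[CH2:6])[O-:4].COB(OC)[C:1]#[CH:5]`

At the saddle point the bonds change in a ring of five atoms, C6, N8, O4, C5 and C1, and the reaction they belong to is this one: `COC(=O)C[N+:8](=[CH2:6])[O-:4].COB(OC)[C:1]#[CH:5]>>COB(OC)[C:1]1=[CH:5][O:4][N:8](CC(=O)OC)[CH2:6]1`. The step drawn here, read from left to right, is a 1,3-dipolar cycloaddition of a nitrone to an alkyne.

Look at the two partners as drawn. In the first, N8 carries a methylene bearing the ester group, is double-bonded to C6 and single-bonded to O4, and O4 carries the negative charge. In the second, C1 holds a boron with two methoxy groups, and C1 is triple-bonded to C5, the end with the hydrogen. Two bonds form: C6-C1 and O4-C5. C6-N8 drops to a single bond, and C1-C5 goes from triple to double in the product, with the boron staying on C1.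

The saddle point and the minima on both sides were optimised at B3LYP-D3(BJ)/def2-SVP, and each other level named below is a single point on those geometries. What does it cost to take these two molecules through that ring? How much energy comes out at the end? And how far does each answer differ from level to level, for a chemist who meets just one of these numbers in a paper?

Here the level is B3LYP-D3(BJ)/def2-SVP in the gas phase, energies are told in electronic energy and a barrier is measured from the separated molecules, save where something else is named.

Start with the barrier. The level of the geometries has a 2.1 kcal/mol barrier at B3LYP-D3(BJ)/def2-SVP in the gas phase, in electronic energy, above the separated molecules. Next in line comes a 12.7 kcal/mol barrier at B3LYP/def2-SVP//B3LYP-D3(BJ)/def2-SVP in the gas phase, in electronic energy, above the separated molecules. Moving to another method, the calculation has a 6.6 kcal/mol barrier at PBE0-D3(BJ)/def2-TZVP//B3LYP-D3(BJ)/def2-SVP in the gas phase, in electronic energy, above the separated molecules. The method after that brings a 4.2 kcal/mol barrier at M06-2X/6-31G(d)//B3LYP-D3(BJ)/def2-SVP in the gas phase, in electronic energy, above the separated molecules. The last method appears with two basis sets. The first of these gives a 9.1 kcal/mol barrier at ωB97X-D/6-311+G(d,p)//B3LYP-D3(BJ)/def2-SVP in the gas phase, in electronic energy, above the separated molecules. The second gives a 10.9 kcal/mol barrier at ωB97X-D/def2-TZVP//B3LYP-D3(BJ)/def2-SVP in the gas phase, in electronic energy, above the separated molecules.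

Now the energy of the whole step, in the same order. The level of the geometries has a reaction energy of -52.7 kcal/mol at B3LYP-D3(BJ)/def2-SVP in the gas phase, in electronic energy, between the separate, relaxed molecules of the two sides. Next comes a reaction energy of -42.4 kcal/mol at B3LYP/def2-SVP//B3LYP-D3(BJ)/def2-SVP in the gas phase, in electronic energy, between the separate, relaxed molecules of the two sides. The following method brings a reaction energy of -53.4 kcal/mol at PBE0-D3(BJ)/def2-TZVP//B3LYP-D3(BJ)/def2-SVP in the gas phase, in electronic energy, between the separate, relaxed molecules of the two sides. After it stands a reaction energy of -59.0 kcal/mol at M06-2X/6-31G(d)//B3LYP-D3(BJ)/def2-SVP in the gas phase, in electronic energy, between the separate, relaxed molecules of the two sides. The last method has a reaction energy of -50.5 kcal/mol at ωB97X-D/6-311+G(d,p)//B3LYP-D3(BJ)/def2-SVP in the gas phase, in electronic energy, between the separate, relaxed molecules of the two sides. With its second basis set, the step comes to a reaction energy of -49.7 kcal/mol at ωB97X-D/def2-TZVP//B3LYP-D3(BJ)/def2-SVP in the gas phase, in electronic energy, between the separate, relaxed molecules of the two sides.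

Back to the barrier, with each level now set beside the level of the geometries. From B3LYP-D3(BJ)/def2-SVP to B3LYP/def2-SVP//B3LYP-D3(BJ)/def2-SVP the barrier, counted from the separated molecules, rises by 10.6 kcal/mol; both barriers are in electronic energy in the gas phase. Taking the next method, from B3LYP-D3(BJ)/def2-SVP to PBE0-D3(BJ)/def2-TZVP//B3LYP-D3(BJ)/def2-SVP the barrier, counted from the separated molecules, rises by 4.5 kcal/mol; both barriers are in electronic energy in the gas phase. For the method after that, from B3LYP-D3(BJ)/def2-SVP to M06-2X/6-31G(d)//B3LYP-D3(BJ)/def2-SVP the barrier, counted from the separated molecules, rises by 2.1 kcal/mol; both barriers are in electronic energy in the gas phase. Turning to the last method, from B3LYP-D3(BJ)/def2-SVP to ωB97X-D/6-311+G(d,p)//B3LYP-D3(BJ)/def2-SVP the barrier, counted from the separated molecules, rises by 7.0 kcal/mol; both barriers are in electronic energy in the gas phase. With its second basis set, from B3LYP-D3(BJ)/def2-SVP to ωB97X-D/def2-TZVP//B3LYP-D3(BJ)/def2-SVP the barrier, counted from the separated molecules, rises by 8.8 kcal/mol; both barriers are in electronic energy in the gas phase.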